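Student: When a paper quotes a barrier for a ring closure like this one, how does the number depend on the level named beside it?

Let us begin with the molecule, `[H]/[N:7]=[N:8]\C[C:6](O)=[O:9]`. A diazene unit, N7 double-bonded to N8, carries a hydrogen atom on N7. N8 is joined through a methylene group to C6, the carbon of a carboxylic acid. C6 bears a hydroxyl group and the carbonyl oxygen O9. The product is `O[C:6]12C[N:8]1[NH:7][O:9]2`, a bicycle. To get there, C6-N8 forms, closing a three-membered ring with the methylene carbon. N7-O9 forms as well, which closes a four-membered ring of C6, N8, N7 and O9 in the product. In the drawing, C6-O9 drops to a single bond, and N8-N7 drops to a single bond too. The hydroxyl group stays on C6 and the hydrogen atom stays on N7.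

At the saddle point the reacting atoms form a ring of four atoms: C6, N8, N7 and O9. The saddle point and the minima on either side of it were each optimised once, and the other levels are single points on those geometries.

Now your question splits into several. How high is the climb from the acid to that four-atom arrangement? What does each level give for it? How does the bicycle compare in energy with the open acid? By how much does each of the other levels differ from the geometry's own?

A convention comes before any energy: the level is B3LYP-D3(BJ)/def2-SVP in the gas phase and the energies are given in electronic energy, unless something else is named; a barrier is counted from the minimum at the reactant end of the path.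

For the climb, on the geometries optimised at B3LYP-D3(BJ)/def2-SVP, the saddle point's and those of the minima on both sides, the barrier in electronic energy above the minimum at the reactant end of the path in the gas phase comes to 89.3 kcal/mol at B3LYP-D3(BJ)/def2-SVP, 87.1 kcal/mol at M06-2X/def2-TZVP and 85.8 kcal/mol at ωB97M-V/def2-TZVP.

The energy of the bicycle relative to the acid is a separate matter. The geometry's own level gives a reaction energy of 79.7 kcal/mol in electronic energy between the minima at the two ends of the path at B3LYP-D3(BJ)/def2-SVP in the gas phase. The single points with the next level yield a reaction energy of 72.6 kcal/mol in electronic energy between the minima at the two ends of the path at M06-2X/def2-TZVP//B3LYP-D3(BJ)/def2-SVP in the gas phase. The remaining level returns a reaction energy of 73.6 kcal/mol in electronic energy between the minima at the two ends of the path at ωB97M-V/def2-TZVP//B3LYP-D3(BJ)/def2-SVP in the gas phase.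

What is left is the barrier's difference against the geometry's own level, in the same order. To start, in electronic energy in the gas phase, the change from B3LYP-D3(BJ)/def2-SVP to M06-2X/def2-TZVP//B3LYP-D3(BJ)/def2-SVP lowers the barrier, counted from the minimum at the reactant end of the path, by 2.2 kcal/mol. Then, in electronic energy in the gas phase, the change from B3LYP-D3(BJ)/def2-SVP to ωB97M-V/def2-TZVP//B3LYP-D3(BJ)/def2-SVP lowers the barrier, counted from the minimum at the reactant end of the path, by 3.5 kcal/mol.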